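The reactant in `O=C1N[CH2:8][CH2:9][NH:4]1>>O=C(N[CH3:8])[NH+:4]=[CH-:9]` is a cyclic urea, a five-membered ring in which a carbonyl carbon stands between two nitrogens, each bearing one hydrogen, and the methylene carbons C8 and C9 link those nitrogens. C8 is bonded to the unlabelled nitrogen, C9 to N4, and H9 is one of the two hydrogens on C9. The steps classed with this one are steps that start from one molecule, taken from two public data sets and computed anew; they share one pattern of bonds with it: a carbon-hydrogen bond forms, a carbon-carbon bond breaks, a carbon-hydrogen bond breaks and a carbon-nitrogen single bond becomes a double bond. Of a structure only the changing bonds, and which of them have an atom in common, decide on membership; 10 non-hydrogen atoms is the largest member's size. One molecule goes in and one comes out. H9 passes from C9 to C8: C9-H9 breaks and C8-H9 forms. C8-C9 breaks in the same step, and the ring opens. C9-N4 rises to a double bond. The product is an open chain with C8 and C9 at its two ends, joined through the unlabelled nitrogen, the carbonyl carbon and N4. C8 is a methyl carbon, with three hydrogens, one of them the former H9. C9 bears one hydrogen and a formal negative charge, and N4 bears one hydrogen and a formal positive charge. The reactant has no formal charges. At the saddle point three of the four named atoms form a ring, and the other labelled atom lies outside it. Counted from the minimum at the reactant end of the path: electronic energies, gas phase, geometries from B3LYP-D3(BJ)/def2-SVP throughout. -0.4 kcal/mol: by so much this step's barrier moves from B3LYP/def2-SVP, 87.6 kcal/mol, to B3LYP-D3(BJ)/def2-SVP, 87.2 kcal/mol. In its class, 94 steps computed alike, the same change comes to 0.0 kcal/mol in the median and to between -0.5 kcal/mol and +0.4 kcal/mol in eight of ten: this step lies inside that span. A small median move, 0.0 kcal/mol: the allowance is what to mind; for a next step computed alike expect the barrier at B3LYP-D3(BJ)/def2-SVP within 0.5 kcal/mol of its barrier at B3LYP/def2-SVP plus the class's median: it held in eight of ten or more of these steps. If nothing is added, this step's barrier at B3LYP/def2-SVP is 0.4 kcal/mol off the one at B3LYP-D3(BJ)/def2-SVP; the sum with the median, 87.6 kcal/mol, is 0.4 kcal/mol off, within the allowance. The 94 steps counted include this step.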